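Let us start with what you can read straight off the drawing. Here is the starting molecule: `CO[C:5](=[CH2:2])[O:8][CH2:3][C:6](c1ccncc1)=[CH2:9]`. What sits on the reacting atoms? C5 carries a methoxy group and O8, and a double bond ties it to the methylene carbon C2. O8 is bonded to the methylene carbon C3, and C3 is bonded to C6. C6 bears a pyridyl ring and a double bond to the methylene carbon C9. Count along that chain and you find six atoms: C2, C5, O8, C3, C6, C9.

Now see what the reaction does: `CO[C:5](=[CH2:2])[O:8][CH2:3][C:6](c1ccncc1)=[CH2:9]>>CO[C:5]([CH2:2][CH2:9][C:6](c1ccncc1)=[CH2:3])=[O:8]`. The new bond C2-C9 forms and O8-C3 breaks. C5-O8 rises to a double bond, and C3-C6 rises to a double bond too. C2-C5 drops to a single bond, and so does C6-C9. What you end up with is `[CH2:3]=[C:6]([CH2:9][CH2:2][C:5](=[O:8])OC)c1ccncc1`: a methyl ester at C5, joined through two methylene carbons to C6, which keeps the pyridyl ring and now has its double bond to C3.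

So where is the fork? The bonds are the same on both paths. In each, the reacting atoms form a ring of six atoms at the transition state. The paths go by two names, boat and chair, for the way those six atoms lie at the saddle point, roughly as in the boat or in the chair form of cyclohexane.

Which one should you back? Here is what a forecaster expected from the structures alone. The forecaster reasoned that the chair would keep the two halves staggered, with C2 and C9 approaching in good alignment. The forecaster pictured the boat with one half lying over the other, and it expected eclipsing contact and poorer overlap there. The forecaster argued that the pyridyl ring on C6 and the methoxy group on C5 would tell the two paths apart less than a terminal group would, since both stand on internal atoms. The forecaster expected that the chair would have the lower barrier. The forecaster judged that the gap would still be clear of the range where two barriers count as equal.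

Energies are given in electronic energy at ωB97M-V/def2-TZVP//B3LYP-D3(BJ)/def2-SVP in the gas phase and a barrier is counted from the reactant at its lowest located minimum, unless something else is named.

First the direction. The blind forecast that the chair path would have the lower barrier holds: the barrier in electronic energy above the reactant at its lowest located minimum at ωB97M-V/def2-TZVP//B3LYP-D3(BJ)/def2-SVP in the gas phase on the chair path, 23.9 kcal/mol, is lower than that on the boat path, 25.9 kcal/mol.

As for the size of the gap, the blind forecast of 4.0 kcal/mol for the gap by which the chair path would lie below the other, both barriers taken in electronic energy above the reactant at its lowest located minimum at ωB97M-V/def2-TZVP//B3LYP-D3(BJ)/def2-SVP in the gas phase, came out 2.0 kcal/mol too large, which counts as a hit.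

Next, the saddle points themselves. By bond order is meant the Wiberg bond order in the IAO basis, at B3LYP-D3(BJ)/def2-SVP. Take the boat: how far have the two bonds come? The optimised structure has 2.43 Å for C2-C9 and 1.80 Å for O8-C3 at the boat transition state, and the two forming and breaking bonds have made 37% of their change in bond order on average. It comes with a synchronicity of 0.79 at the boat transition state.

Turn to the chair. Its saddle point has 2.33 Å for C2-C9 and 1.77 Å for O8-C3 at the chair transition state, and the two forming and breaking bonds have made 36% of their change in bond order on average. Alongside stands a synchronicity of 0.88 at the chair transition state.

Where on the path do these saddle points lie? The transition state is early in both paths. Both paths join the same two structures. The reaction energy in electronic energy between the reactant and the product, each at its lowest located minimum at ωB97M-V/def2-TZVP//B3LYP-D3(BJ)/def2-SVP in the gas phase on the boat path, -37.2 kcal/mol, and that on the chair path, -37.2 kcal/mol, are about the same.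

Now the verdict on the two paths. The chair path is favoured over the boat path, of the paths computed. In figures, the barrier in electronic energy above the reactant at its lowest located minimum at ωB97M-V/def2-TZVP//B3LYP-D3(BJ)/def2-SVP in the gas phase of the chair path lies 2.0 kcal/mol below that of the boat path.

Where do the two saddle points differ? Put the bond changes side by side. The mean share of their change in bond order that the two forming and breaking bonds have made at the boat transition state, 37%, and that at the chair transition state, 36%, are about the same. Synchronicity comes next, and the synchronicity at the chair transition state, 0.88, is larger than that at the boat transition state, 0.79.

One more pair of barriers comes from the geometry optimisation itself. The barrier in electronic energy above the reactant at its lowest located minimum at B3LYP-D3(BJ)/def2-SVP in the gas phase on the boat path, 21.3 kcal/mol, and that on the chair path, 20.5 kcal/mol, are about the same.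

Now the forming bond. C2-C9 at the boat transition state, 2.43 Å, is longer than that bond at the chair transition state, 2.33 Å. Does the C2-C9 distance go along with the barrier here?

In this pair the lower barrier in electronic energy above the reactant at its lowest located minimum at ωB97M-V/def2-TZVP//B3LYP-D3(BJ)/def2-SVP in the gas phase goes with the shorter C2-C9 distance at the transition state.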